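`FC(F)(F)OC[C:4](COC(F)(F)F)=[O+:8][O-:6].[OH2:7]>>FC(F)(F)OC[C:4](COC(F)(F)F)([O:8][OH:6])[OH:7]`

`C[C:4](C)=[O+:8][O-:6].[OH2:7]>>C[C:4](C)([O:8][OH:6])[OH:7]`

Taken from left to right as drawn, the one reaction is an addition of the O-H bond of a single water or alcohol molecule across a carbonyl oxide, computed in the gas phase and so is the other.

Same in both the trifluoromethoxy member and the hydrogen member: the labelled reacting atoms and the partner, a single water molecule. Left-hand side, two separate molecules. One is the carbonyl oxide: C4 is double-bonded to the positively charged O8, and O8 is single-bonded to the negatively charged terminal O6. The other is the water molecule, with O7 bearing H7 and another hydrogen. Right-hand side, one neutral molecule: C4 carries a hydroxy group through O7 and a hydroperoxy group made up of O8, O6 and H7.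

Two bonds form: C4-O7 and O6-H7. One bond breaks: O7-H7. C4-O8 drops to a single bond, and the formal charges on O8 and O6 are gone.

The change from member to member sits on the two carbons bonded to C4. In the hydrogen member, both are methyl carbons. In the trifluoromethoxy member, each of these carbons has one hydrogen replaced by a trifluoromethoxy group, making two such groups per molecule. The changed group is therefore on no atom whose bonds change and is not directly attached to one: its oxygen stands two bonds away from C4, on the left-hand and right-hand sides alike.

Two reaction energies within 1.0 kcal/mol of each other are too close to call; otherwise the more negative one is named as the lower; at neither level is a structure relaxed again: reactants and products stand as optimised at B3LYP-D3(BJ)/def2-SVP; for both members the reaction energy is taken between the separate, relaxed molecules of the two sides, right-hand side less left-hand side; neither the kind of energy nor the medium changes: each number is an electronic reaction energy in the gas phase.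

The trifluoromethoxy member has a reaction energy of -50.3 kcal/mol at B3LYP-D3(BJ)/def2-SVP, the hydrogen member one of -44.1 kcal/mol: the trifluoromethoxy member is lower in reaction energy by 6.2 kcal/mol.

The reaction energies at ωB97M-V/def2-TZVP are -48.8 kcal/mol (the trifluoromethoxy member) and -42.4 kcal/mol (the hydrogen member): the trifluoromethoxy member is lower in reaction energy by 6.4 kcal/mol.

The hydrogen member's reaction energy less the trifluoromethoxy member's equals the energy of an exchange on paper, in which the hydrogen member's reaction runs forwards and the trifluoromethoxy member's backwards.

The shifts from B3LYP-D3(BJ)/def2-SVP to ωB97M-V/def2-TZVP are +1.5 kcal/mol (the trifluoromethoxy member) and +1.7 kcal/mol (the hydrogen member); the difference reads +6.2 kcal/mol at B3LYP-D3(BJ)/def2-SVP and +6.4 kcal/mol at ωB97M-V/def2-TZVP and so changes by 0.2 kcal/mol.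

Within the class (132 counted pairs from 95 reactions), by size, reaction energies shift by 1.4 kcal/mol in the median and differences change by 1.2 kcal/mol; eight in ten differences change by no more than 1.9 kcal/mol; 87 pairs can be ranked at B3LYP-D3(BJ)/def2-SVP, and at ωB97M-V/def2-TZVP the ranking is unchanged in 73, reversed in 1 and lost, as too close, in 13; this pair is part of that count.

If a further pair from the class is to be judged, the difference at B3LYP-D3(BJ)/def2-SVP serves as the estimate at ωB97M-V/def2-TZVP, to within 1.9 kcal/mol eight times out of ten; of the 87 ranked pairs the ranking survives in 73; the 1.2 kcal/mol of a difference compares with 1.4 kcal/mol for a reaction energy on its own: larger, though not double; the 1.9 kcal/mol reflects how the differences scatter, not how accurate either level is.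

Held against that rule, this pair's difference changes by 0.2 kcal/mol, within the rule's 1.9 kcal/mol; the ranking is the same both times: the trifluoromethoxy member lies lower at B3LYP-D3(BJ)/def2-SVP and at ωB97M-V/def2-TZVP.

How often such an estimate holds was counted on some computed cases of the class; for further cases it may hold less often.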